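How high is the barrier of the step `C(N(c1[c:8]c(S(=O)(=O)N(CC)CC)ccc1OC)C(c1c2c(c(C)[nH]1)C(CCCC2)=O)=O)[CH:5]=[CH2:7]>>c12c(OC)ccc(S(N(CC)CC)(=O)=O)[c:8]2[CH2:7][CH:5]CN1C(c1c2CCCCC(=O)c2c(C)[nH]1)=O`? What happens here is a closure of a six-membered ring by an aryl radical onto an allyl group. C8 is the radical centre of the reactant, a carbon of the benzene ring that stands between the ring carbon bearing the diethylsulfonamide group and the ring carbon bearing the amide nitrogen. That nitrogen carries the allyl group, in which the terminal carbon C7 is doubly bonded to C5, and the carbonyl group attached to the pyrrole ring. The methoxy group sits on the ring carbon next to the nitrogen-bearing one. One new bond is drawn, C7-C8, and no bond breaks. C7-C5 falls to a single bond, and the product carries its unpaired electron on C5. The new ring contains C8, C7, C5, the methylene carbon, the nitrogen and the ring carbon bearing it. How far apart are C7 and C8 at the saddle, and how much has C7-C5 stretched there? Where does the step finish in energy? The alkene unit shows a C7-C5 separation of 1.32 Å at the path's start. The two bonds in question then come out with C7-C8 at 2.44 Å in the transition state and C7-C5 measuring 1.34 Å at the saddle point. The new ring has a C7-C8 separation of 1.51 Å at the product end and C7-C5 measuring 1.49 Å in the path's last minimum. Now the energies: gas-phase electronic energy is meant, measured from the starting minimum. The origin of both geometries and energies is OrbMol v2 (a neural network potential). The ring closure has a barrier of 3.0 kcal/mol. The calculation places the product at a reaction energy that comes to -39.8 kcal/mol from the first minimum to the last. A single initial conformer stands behind the barrier. The potential imitates ωB97M-V with def2-TZVPD.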